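The ring of six atoms in which the bonds change belongs to this step: `CS[C:8](=[S:3])[O:6][CH2:1][CH2:2]OC(C)=O>>CS[C:8]([SH:3])=[O:6].CC(=O)O[CH:2]=[CH2:1]`. The step drawn here, read from left to right, is a Chugaev elimination.

The left side is one molecule, the xanthate `CS[C:8](=[S:3])[O:6][CH2:1][CH2:2]OC(C)=O`, and no formal charge is drawn on it or on either product. In it C8 is the thiocarbonyl carbon, S3 is its doubly bonded sulfur, and a methylsulfanyl group sits on C8. O6 is the alkoxy oxygen, tied to the methylene carbon C1. Next to C1 stands C2, a saturated carbon that carries H2 and an acetoxy group. The right side is two molecules. One is `CS[C:8](=[O:6])[SH:3]`, the fragment that holds C8, S3, O6 and H2; O6 ends there as a carbonyl oxygen and S3 as a thiol sulfur. The other is vinyl acetate, `[CH2:1]=[CH:2]OC(C)=O`, the fragment that holds C1, C2 and the acetoxy group; C2 is its substituted alkene carbon and C1 its terminal methylene carbon. On the product side H2-S3 is the new bond. H2-C2 breaks, and C1-O6 breaks. C2-C1 rises to a double bond, O6-C8 rises to a double bond, and C8-S3 drops to a single bond.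

Throughout this class one molecule becomes two; both reaction energies are taken between the separate, relaxed molecules of the two sides, the reactant side's energy being taken off the product side's; geometries, harmonic frequencies and energies are all computed at B3LYP-D3(BJ)/def2-SVP in the gas phase; each species counts as an ideal gas at 1 atm, 298.15 K. The electronic reaction energy of this step, 13.7 kcal/mol, becomes -4.6 kcal/mol in free energy: the correction amounts to -18.3 kcal/mol. One molecule ends as two, so vibration has turned into free motion: the entropy term alone comes to -13.7 kcal/mol; the remaining -4.6 kcal/mol of the correction comes from zero-point energy and thermal enthalpy. Taking every class together, over 8,144 computed steps in which one molecule becomes two, none larger than 24 non-hydrogen atoms, the median of the corrections is -15.1 kcal/mol and four in five fall between -17.1 kcal/mol and -13.3 kcal/mol; without a class to go by, the estimate is the electronic reaction energy less 15.1 kcal/mol, give or take 2.0 kcal/mol. The margin is too narrow for some kinds of splitting, though, which take off about 18 kcal/mol. Within the class, over 152 counted steps, the correction has its median at -18.1 kcal/mol; -19.3 kcal/mol to -17.2 kcal/mol holds four of five; this step lies inside that range. For a further step of the class: take 18.1 kcal/mol off its electronic reaction energy to obtain the one in free energy; margin 1.2 kcal/mol (how far that range reaches from its median); the margins told here describe the correction's spread, not the reaction energy's accuracy. Here the rule by the count of molecules yields -1.4 kcal/mol and the calculation -4.6 kcal/mol: a gap of 3.2 kcal/mol, outside that rule's margin of 2.0 kcal/mol. By the class's rule the estimate is 13.7 kcal/mol less 18.1 kcal/mol, or -4.4 kcal/mol: a gap of 0.2 kcal/mol to the computed -4.6 kcal/mol, inside that rule's margin of 1.2 kcal/mol; the nearer estimate is the class's.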